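Let us put both molecules on the board and read what sits where. `[CH:1]#[N+:4][NH-:5]` is a chain of three atoms: C1 at one end, N4 in the middle, N5 at the other end. C1 and N5 each carry one hydrogen, N4 is drawn with a plus sign and N5 with a minus sign. `CO/[CH:9]=[CH:8]/[N+](=O)[O-]` has two carbons joined by a double bond, C8 and C9. C8 carries the nitro group, C9 the methoxy group, and each also keeps one hydrogen.

Both ends of the chain must find a carbon, and a five-membered ring closes. That can happen in two ways, and each path goes by the name of the place where the nitro-bearing carbon ends up. On the nitro-bearing carbon at carbon path, C1-C8 forms and N5-C9 forms: `[CH:1]#[N+:4][NH-:5].CO/[CH:9]=[CH:8]/[N+](=O)[O-]>>CO[C@H:9]1[NH:5][N:4]=[CH:1][C@@H:8]1[N+](=O)[O-]`. On the nitro-bearing carbon at nitrogen path, C1-C9 forms and N5-C8 forms: `[CH:1]#[N+:4][NH-:5].CO/[CH:9]=[CH:8]/[N+](=O)[O-]>>CO[C@H:9]1[CH:1]=[N:4][NH:5][C@@H:8]1[N+](=O)[O-]`. On either path C8-C9 drops to a single bond and C1-N4 drops to a double bond. The nitro group ends up beside C1 in one product, `CO[C@H:9]1[NH:5][N:4]=[CH:1][C@@H:8]1[N+](=O)[O-]`, and beside N5 in the other, `CO[C@H]1C=NN[C@@H]1[N+](=O)[O-]`.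

Which pairing should the structures pick? The forecaster reasoned that C1 would be the nucleophilic end of the dipole. The forecaster thought that the nitro group would make C9 the electrophilic site, exercising its anion-stabilizing power through C8. The forecaster argued that the methoxy group on C9 would leave that polarity in place. It expected that C1 would bond to C9 and that N5 would close onto C8. The forecaster judged that the opposite pairing would be mismatched. The forecaster expected that the nitro-bearing carbon at nitrogen path would have the lower barrier, and it guessed a size for the gap.

We need energies now, and barriers are counted from the separated molecules; unless something else is named they are given in electronic energy, in the gas phase, at ωB97M-V/def2-TZVP//B3LYP-D3(BJ)/def2-SVP. The blind forecast that the nitro-bearing carbon at nitrogen path would have the lower barrier does not hold: the barrier in electronic energy above the separated molecules at ωB97M-V/def2-TZVP//B3LYP-D3(BJ)/def2-SVP in the gas phase on the nitro-bearing carbon at nitrogen path, 8.5 kcal/mol, is higher than that on the nitro-bearing carbon at carbon path, 5.5 kcal/mol. As for the size of that gap, the blind forecast of 3.0 kcal/mol for the gap by which the nitro-bearing carbon at nitrogen path would lie below the other, both barriers taken in electronic energy above the separated molecules at ωB97M-V/def2-TZVP//B3LYP-D3(BJ)/def2-SVP in the gas phase, came out 6.0 kcal/mol too large.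

Next we walk each path to its transition state, where the reacting atoms form a ring of five atoms on both paths. To follow the new bonds we need a measure, and by bond order is meant the Wiberg bond order in the IAO basis, by charge the IAO charge, at B3LYP-D3(BJ)/def2-SVP. How far have the bonds come on the nitro-bearing carbon at carbon path? C1-C8 has covered 26% of the way to its product bond order at the transition state of the nitro-bearing carbon at carbon path, and N5-C9 has covered 22% of the way to its product bond order. C1-C8 and N5-C9 are about equally far along at the transition state of the nitro-bearing carbon at carbon path. Now we ask the same of the nitro-bearing carbon at nitrogen path. C1-C9 has covered 38% of the way to its product bond order at the transition state of the nitro-bearing carbon at nitrogen path, and N5-C8 has covered 20% of the way to its product bond order. C1-C9 is further along than N5-C8 at the transition state of the nitro-bearing carbon at nitrogen path. Stepping back to the whole pair, the transition state is early in both paths.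

With both transition states on the board, we can set the two paths side by side. The nitro-bearing carbon at carbon path is favoured over the nitro-bearing carbon at nitrogen path, of the paths computed, and the barrier in electronic energy above the separated molecules at ωB97M-V/def2-TZVP//B3LYP-D3(BJ)/def2-SVP in the gas phase of the nitro-bearing carbon at carbon path lies 3.0 kcal/mol below that of the nitro-bearing carbon at nitrogen path. A second pair of numbers belongs beside these. The barrier in electronic energy above the separated molecules at B3LYP-D3(BJ)/def2-SVP in the gas phase on the nitro-bearing carbon at carbon path, 2.5 kcal/mol, is lower than that on the nitro-bearing carbon at nitrogen path, 4.9 kcal/mol. Now the product side of each path: the reaction energy in electronic energy between the separate, relaxed molecules of the two sides at ωB97M-V/def2-TZVP//B3LYP-D3(BJ)/def2-SVP in the gas phase on the nitro-bearing carbon at nitrogen path, -63.7 kcal/mol, and that on the nitro-bearing carbon at carbon path, -64.7 kcal/mol, are about the same.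

What differs at the transition states themselves? We take the atoms one at a time. At C1, the charge on C1 at the transition state of the nitro-bearing carbon at nitrogen path, -0.10 e, and that at the transition state of the nitro-bearing carbon at carbon path, -0.11 e, are about the same. The alkene carbons come next, and one transition state shows C8 with a charge of -0.17 e at the transition state of the nitro-bearing carbon at carbon path and C9 with a charge of 0.11 e. The other transition state has C8 with a charge of -0.18 e at the transition state of the nitro-bearing carbon at nitrogen path and C9 with a charge of 0.08 e. Then N5: the charge on N5 at the transition state of the nitro-bearing carbon at carbon path, -0.40 e, is more negative than that at the transition state of the nitro-bearing carbon at nitrogen path, -0.33 e.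

Does the charge on N5 at the transition state go along with the barrier?

In this pair the lower barrier in electronic energy above the separated molecules at ωB97M-V/def2-TZVP//B3LYP-D3(BJ)/def2-SVP in the gas phase goes with the more negative charge on N5 at the transition state.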